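Let us start with what is on the board: `CC[B:7](CC)[CH2:8]/[CH:6]=[CH:5]/C#N>>CC[B:7](CC)[C@@H:5](C#N)[CH:6]=[CH2:8]`. On the left, B7 carries two ethyl groups and sits on the methylene end C8, C6 stands next to that carbon, and C5 at the other end bears the cyano group. On the right, B7 sits on C5, beside the cyano group, and C8 is a terminal methylene. As drawn, B7-C5 forms and B7-C8 breaks, while C8-C6 rises to a double bond and C6-C5 drops to a single bond.

As drawn, from left to right, this step is a 1,3-borotropic shift of an allylboron compound.

What would one expect from the structures alone? The forecaster pictured boron bridging both ends of the allyl fragment through its empty orbital. The forecaster reasoned that the cyano group would stabilise negative character at C5. It expected a barrier somewhat below that of an unsubstituted allylborane. For the energy of the step, the forecaster reasoned that the reactant would benefit from the cyano group conjugated with its double bond and that the product would lose this conjugation. It expected the step to be mildly uphill on balance.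

Now we need an energy, and we fix our terms: what follows is electronic energy at ωB97M-V/def2-TZVP on geometries from B3LYP-D3(BJ)/def2-SVP in the gas phase, with each barrier counted from the reactant at its lowest located minimum, wherever nothing else is named. The calculation gives a 13.3 kcal/mol barrier at ωB97M-V/def2-TZVP//B3LYP-D3(BJ)/def2-SVP in the gas phase, in electronic energy, above the reactant at its lowest located minimum. The blind forecast of 19.0 kcal/mol for the barrier in electronic energy above the reactant at its lowest located minimum at ωB97M-V/def2-TZVP//B3LYP-D3(BJ)/def2-SVP in the gas phase proved 5.7 kcal/mol too high.

Let us walk along the kinds of energy. With zero-point energy, the climb comes out as a 14.6 kcal/mol barrier at ωB97M-V/def2-TZVP//B3LYP-D3(BJ)/def2-SVP in the gas phase, in electronic energy with zero-point energy, above the reactant at its lowest located minimum. Going from electronic energy to electronic energy with zero-point energy at B3LYP-D3(BJ)/def2-SVP in the gas phase raises the barrier, counted from the reactant at its lowest located minimum, by 1.3 kcal/mol.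

The enthalpy of activation is the heat content of the saddle point minus that of the reactant, with zero-point and thermal terms included. Here we write down a 13.6 kcal/mol barrier at ωB97M-V/def2-TZVP//B3LYP-D3(BJ)/def2-SVP in the gas phase, in enthalpy, above the reactant at its lowest located minimum.

Free energy is next on the board, with a 17.3 kcal/mol barrier at ωB97M-V/def2-TZVP//B3LYP-D3(BJ)/def2-SVP in the gas phase, in free energy (harmonic, 1 atm), above the reactant at its lowest located minimum. Going from electronic energy to free energy (harmonic, 1 atm) at B3LYP-D3(BJ)/def2-SVP in the gas phase raises the barrier, counted from the reactant at its lowest located minimum, by 4.0 kcal/mol. Changing the standard state, we have a 17.3 kcal/mol barrier at ωB97M-V/def2-TZVP//B3LYP-D3(BJ)/def2-SVP in the gas phase, in free energy (harmonic, 1 M), above the reactant at its lowest located minimum. Treating the low modes separately, we write a 16.2 kcal/mol barrier at ωB97M-V/def2-TZVP//B3LYP-D3(BJ)/def2-SVP in the gas phase, in free energy (low modes after Grimme, 1 atm), above the reactant at its lowest located minimum. The same treatment at the other standard state gives a 16.2 kcal/mol barrier at ωB97M-V/def2-TZVP//B3LYP-D3(BJ)/def2-SVP in the gas phase, in free energy (low modes after Grimme, 1 M), above the reactant at its lowest located minimum.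

Where do we start the count? The minimum at the reactant end of the path is a starting point of its own, and from there we find an 11.8 kcal/mol barrier at ωB97M-V/def2-TZVP//B3LYP-D3(BJ)/def2-SVP in the gas phase, in electronic energy, above the minimum at the reactant end of the path.

Where does the step lead? The step ends with a reaction energy of 1.4 kcal/mol at ωB97M-V/def2-TZVP//B3LYP-D3(BJ)/def2-SVP in the gas phase, in electronic energy, between the minima at the two ends of the path. The computed species also show a reaction energy of 1.4 kcal/mol at ωB97M-V/def2-TZVP//B3LYP-D3(BJ)/def2-SVP in the gas phase, in electronic energy, between the reactant and the product, each at its lowest located minimum. Our board also carries a reaction energy of 3.1 kcal/mol at B3LYP-D3(BJ)/def2-SVP in the gas phase, in electronic energy, between the minima at the two ends of the path. The blind forecast of 4.0 kcal/mol for the reaction energy in electronic energy between the reactant and the product, each at its lowest located minimum at ωB97M-V/def2-TZVP//B3LYP-D3(BJ)/def2-SVP in the gas phase proved 2.6 kcal/mol too high.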